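Student: how do I work out what happens when the carbon bearing two hydroxyl groups changes its neighbour in this molecule, and what it costs?

Here is the problem in full. Take the reaction `C/[CH:4]=[C:9](/O)[C:6](=O)[CH:3](O)O>>C[CH:4]([C:9](O)=[C:6]=O)[CH:3](O)O`. What follows is electronic energy at B3LYP-D3/TZVP in the gas phase wherever nothing else is named, with each barrier counted from the reactant as the data set optimised it on its own. Bond orders and charges are ours, at B3LYP-D3(BJ)/def2-SVP on the geometries of the RGD1 data set; the energies are that set's own, at B3LYP-D3/TZVP; the set assigned the saddle point to this reaction with a trained classifier, and it reports no path followed from it at a DFT level. How high is the barrier, and where between the two sides does the transition state lie?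

Begin with the reactant, `C/[CH:4]=[C:9](/O)[C:6](=O)[CH:3](O)O`. C4 carries a methyl group and is drawn with a double bond to C9. C9 bears a hydroxyl group and is bonded to the carbonyl carbon C6. C6 in turn holds C3, the carbon with the two hydroxyl groups. Now read the product, `C[CH:4]([C:9](O)=[C:6]=O)[CH:3](O)O`. There C3 is attached to C4, and C6 has only C9 and its oxygen as neighbours, drawn with a double bond to each. So between the two pictures C3-C4 forms and C3-C6 breaks. In the same comparison C6-C9 rises to a double bond, and C9-C4 drops to a single bond. The four atoms C3, C4, C9 and C6 make up a ring of four at the saddle point.

Three questions are open. How close is C3 to each of its two partners at the saddle point? Which of the two bonds to C3 has come further? And what does the whole shift cost?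

On the distances, the calculation gives a saddle point with lengths of 2.46 Å for C3-C4 and 2.25 Å for C3-C6 at the transition state.

For the bonding a convention is needed: the bond orders are of Wiberg's kind, in the IAO basis and the charges are IAO charges, at B3LYP-D3(BJ)/def2-SVP on the data set's geometries. The calculation finds C3-C4 with a bond order of 0.29 at the transition state and C3-C6 with a bond order of 0.32. On the share of change in each: C3-C4 has made 30% of its change in bond order, and C3-C6 has made 66% of its change in bond order. The two carbon-carbon bonds of the backbone appear as C6-C9 with a bond order of 1.49 and C9-C4 with a bond order of 1.21. As for the position between the two sides, the two forming and breaking bonds have made 48% of their change in bond order on average, and the saddle point is central.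

Now the energies. For the forward direction the calculation gives an 84.6 kcal/mol barrier in electronic energy at B3LYP-D3/TZVP in the gas phase (above the reactant as the data set optimised it on its own). Between the two sides it gives a reaction energy in electronic energy at B3LYP-D3/TZVP in the gas phase (between the molecules of the two sides, each as the data set optimised it on its own) that comes to 13.9 kcal/mol. For the way back it gives a reverse barrier in electronic energy at B3LYP-D3/TZVP in the gas phase (above the product as the data set optimised it on its own) that comes to 70.6 kcal/mol.

Answer: a barrier of 84.6 kcal/mol in electronic energy at B3LYP-D3/TZVP in the gas phase (above the reactant as the data set optimised it on its own); a central transition state.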